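Here is the reaction as drawn: `c1coc([C:2]2([N+:7](=[O:3])[O-:8])CC[CH2:5]2)c1>>[O:3]=[N:7][OH:8].c1coc([C:2]2=[CH:5]CC2)c1`. What sits on C2? Beyond its two ring bonds, it carries a nitro group through N7 and a furan ring through the furan carbon next to the ring oxygen. And what sits on C5, its neighbour in the cyclobutane ring? You find two hydrogens, one of them H5, and no other group. As drawn, from left to right, this step is a five-centre loss of nitrous acid from a nitroalkane. Which bonds change? You can read them off the drawing: H5-C5 breaks, H5-O8 forms and C2-N7 breaks, while C5-C2 rises to a double bond. What do you have at the end? O8 now bears the former H5, and N7 and O8 carry no formal charge in nitrous acid, `O=NO`. The cyclobutane has become a cyclobutene, `[CH:5]1=[C:2](c2ccco2)CC1`, in which C5 bears one hydrogen and C2 bears the furan ring as its one substituent. Geometries from B3LYP-D3(BJ)/def2-SVP; on them electronic energies in the gas phase, barriers from the reactant at its lowest located minimum. This step's barrier is 38.9 kcal/mol at B3LYP/def2-SVP and 39.9 kcal/mol at B3LYP-D3(BJ)/def2-SVP: it moves by +1.0 kcal/mol. The moves of 94 steps computed alike in its class have the median +0.4 kcal/mol; eight of ten are found in the span from -0.3 kcal/mol to +1.1 kcal/mol: this step lies inside that span. The class's median move, +0.4 kcal/mol, is slight, and the allowance is what counts; take what B3LYP/def2-SVP gives for the barrier of a next step computed alike, add the class's median, and the result estimates the B3LYP-D3(BJ)/def2-SVP barrier within an allowance of 0.7 kcal/mol: eight of ten or more of the counted steps lay inside. By themselves this step's two barriers differ by 1.0 kcal/mol; the class's median added gives a sum of 39.3 kcal/mol, 0.6 kcal/mol away: within the allowance. This step does not belong to the 94 steps counted.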